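We put the step on the board: `Cc1cc(C2CCC2)c[n:3][c:2]1[N:8]=[N+:7]=[N-:5]>>Cc1cc(C2CCC2)c[n:3]2[c:2]1[n:8][n:7][n:5]2`. The azide chain stands on C2, and C2 sits in a six-membered ring between N3 and the carbon that bears the methyl group. The cyclobutyl group stands on the same ring, two atoms along from N3. N5 is the end atom of the chain, and N3 is the ring nitrogen next to C2. N3-N5 forms, so a new ring closes through C2, N8 and N7; counting N3 and N5, that ring has five atoms as drawn in the product. As drawn, from left to right, this step is an azide-tetrazole ring closure.

The saddle point and the minima on both sides were optimised at B3LYP-D3(BJ)/def2-SVP, in gas phase, and every other level we discuss is a single point on those geometries. How high is the barrier at each level? How far does the number differ from one level to the next? And where does the reaction energy stand at each?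

Before any number, a word on our convention: what follows is electronic energy at B3LYP-D3(BJ)/def2-SVP in the gas phase, with each barrier counted from the reactant at its lowest located minimum, wherever nothing else is named.

We write the shifts first. Three of the other levels share one functional name, and those come first. The first line carries a basis set from another family: going from B3LYP-D3(BJ)/def2-SVP to B3LYP/6-31G(d)//B3LYP-D3(BJ)/def2-SVP, in electronic energy in the gas phase, lowers the barrier, counted from the reactant at its lowest located minimum, by 2.2 kcal/mol (this shift includes the effect of dropping the dispersion correction). The second line keeps the basis set of the geometry's own level: going from B3LYP-D3(BJ)/def2-SVP to B3LYP/def2-SVP//B3LYP-D3(BJ)/def2-SVP, in electronic energy in the gas phase, moves the barrier, counted from the reactant at its lowest located minimum, by 0.5 kcal/mol: the two values count as about the same. The third line keeps the geometry's own functional and changes the basis set: going from B3LYP-D3(BJ)/def2-SVP to B3LYP-D3(BJ)/def2-TZVP//B3LYP-D3(BJ)/def2-SVP, in electronic energy in the gas phase, moves the barrier, counted from the reactant at its lowest located minimum, by 0.1 kcal/mol: the two values count as about the same. A fourth line brings a different functional and a different basis set: going from B3LYP-D3(BJ)/def2-SVP to ωB97X-D/def2-TZVP//B3LYP-D3(BJ)/def2-SVP, in electronic energy in the gas phase, raises the barrier, counted from the reactant at its lowest located minimum, by 1.3 kcal/mol.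

In the same order of levels, we now turn to the barriers themselves. Keeping the structures of the saddle point and of the minima on both sides as B3LYP-D3(BJ)/def2-SVP gave them, the barrier in electronic energy above the reactant at its lowest located minimum in the gas phase is 20.3 kcal/mol at B3LYP-D3(BJ)/def2-SVP, 18.1 kcal/mol at B3LYP/6-31G(d), 20.8 kcal/mol at B3LYP/def2-SVP, 20.2 kcal/mol at B3LYP-D3(BJ)/def2-TZVP and 21.6 kcal/mol at ωB97X-D/def2-TZVP.

Now the reaction energies, line by line. The geometry's own level carries a reaction energy of -0.3 kcal/mol between the reactant and the product, each at its lowest located minimum, in electronic energy at B3LYP-D3(BJ)/def2-SVP in the gas phase. The first line holds a reaction energy of -3.1 kcal/mol between the reactant and the product, each at its lowest located minimum, in electronic energy at B3LYP/6-31G(d)//B3LYP-D3(BJ)/def2-SVP in the gas phase, and the second holds a reaction energy of 0.3 kcal/mol between the reactant and the product, each at its lowest located minimum, in electronic energy at B3LYP/def2-SVP//B3LYP-D3(BJ)/def2-SVP in the gas phase. The third line holds a reaction energy of -0.6 kcal/mol between the reactant and the product, each at its lowest located minimum, in electronic energy at B3LYP-D3(BJ)/def2-TZVP//B3LYP-D3(BJ)/def2-SVP in the gas phase, and the fourth holds a reaction energy of -5.1 kcal/mol between the reactant and the product, each at its lowest located minimum, in electronic energy at ωB97X-D/def2-TZVP//B3LYP-D3(BJ)/def2-SVP in the gas phase.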